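Which bonds have to be made and which broken, and between which labelled atoms, in the step `COc1ccc([C:7]#[N+:8][CH2-:9])cc1.FC[C:4]#[CH:3]>>COc1ccc([C:7]2=[N:8][CH2:9][CH:3]=[C:4]2CF)cc1`? The step drawn here, read from left to right, is a 1,3-dipolar cycloaddition of a nitrile ylide to an alkyne. C7-C4 forms and C9-C3 forms: these are the two new bonds on the product side, each joining an atom of the ylide to an atom of the alkyne. No bond is gone, for every pair of atoms bonded in the reactants is still bonded in the product. C4-C3 is a triple bond in the alkyne and a double bond in the product. The ylide is a chain of three atoms, C7, N8 and C9. C7 carries a para-methoxyphenyl group and has a triple bond to N8. N8 bears a formal positive charge. C9 is a methylene end with two hydrogens and bears a formal negative charge. The alkyne is propargyl fluoride: C3 carries one hydrogen and C4 carries the fluoromethyl group. The new bonds pair the aryl-bearing C7 with the fluoromethyl-bearing C4, and the methylene end C9 with the hydrogen-bearing C3. The product is one neutral molecule, with no formal charge on N8 or C9. It holds a five-membered ring of four carbons and one nitrogen. In that ring N8 has a double bond to C7 and a single bond to C9. Both levels are run on one set of geometries, from B3LYP-D3(BJ)/def2-SVP; by reaction energy is meant the difference between the separate, relaxed molecules of the two sides; electronic energies in the gas phase are used throughout. For this step the calculation gives a reaction energy of -93.6 kcal/mol at B3LYP-D3(BJ)/def2-SVP and of -87.3 kcal/mol at B3LYP-D3(BJ)/def2-TZVP; the shift is +6.3 kcal/mol. Among the 296 steps counted for this class, the median shift is +5.6 kcal/mol and eight of ten fall between +5.1 kcal/mol and +6.4 kcal/mol; this step is among those counted and lies inside that span. For a further step in this class, its reaction energy at B3LYP-D3(BJ)/def2-SVP plus 5.6 kcal/mol stands for the one at B3LYP-D3(BJ)/def2-TZVP, give or take 0.8 kcal/mol, that span's farthest reach from its median; the margin tells how well the one level can stand in for the other in this class, not how accurate either is. This step by the rule: -93.6 kcal/mol plus 5.6 kcal/mol comes to -88.0 kcal/mol; the value computed at B3LYP-D3(BJ)/def2-TZVP is -87.3 kcal/mol, a gap of 0.7 kcal/mol, inside the margin. This step's reaction energy is better taken from ωB97M-V/def2-TZVP, which on the same geometries gives -96.2 kcal/mol.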